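In `CN=[C:8]=[N:4]C.COc1ccccc1[C:9](=[O:7])[OH:1]>>C/N=[C:8](/[NH:4]C)[O:7][C:9](c1ccccc1OC)=[O:1]`, the bonds N4-H1 and C8-O7 have to form and the bond O1-H1 has to break. The step drawn here, read from left to right, is an addition of a carboxylic acid to a carbodiimide over a ring of six, giving the O-acylisourea. H1 leaves O1 of the acid and lands on N4 of the carbodiimide, and O7, the carbonyl oxygen of the acid, goes to C8, the carbon between the two nitrogens. The carboxyl group exchanges its roles in the same step: C9-O1 rises to a double bond and O7-C9 drops to a single bond. N4-C8 drops to a single bond too, while the other nitrogen keeps its double bond to C8.

All of this passes through one saddle point, and its barrier can be quoted as several numbers. How high is the step, in which kind of energy, and counted from which zero? Barriers are counted from the separated molecules; unless something else is named they are given in electronic energy, in the gas phase, at ωB97M-V/def2-TZVP//B3LYP-D3(BJ)/def2-SVP. On that footing the step has a barrier of 6.7 kcal/mol in electronic energy above the separated molecules at ωB97M-V/def2-TZVP//B3LYP-D3(BJ)/def2-SVP in the gas phase. The kinds of energy can now be taken one at a time. Next in line comes a barrier of 5.4 kcal/mol in electronic energy with zero-point energy above the separated molecules at ωB97M-V/def2-TZVP//B3LYP-D3(BJ)/def2-SVP in the gas phase. The following rung carries a barrier of 5.1 kcal/mol in enthalpy above the separated molecules at ωB97M-V/def2-TZVP//B3LYP-D3(BJ)/def2-SVP in the gas phase. Free energy is the next kind to consider. Going from electronic energy to free energy (harmonic, 1 atm) at B3LYP-D3(BJ)/def2-SVP in the gas phase raises the barrier, counted from the separated molecules, by 10.1 kcal/mol. The composite figure is a barrier of 16.8 kcal/mol in free energy (harmonic, 1 atm) above the separated molecules at ωB97M-V/def2-TZVP//B3LYP-D3(BJ)/def2-SVP in the gas phase.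

The treatment of low modes after Grimme places the entropy of each vibration between that of a harmonic oscillator and that of a free rotor, closer to the rotor the softer the vibration, and it keeps zero-point energy and enthalpy harmonic. This treatment brings a barrier of 18.1 kcal/mol in free energy (low modes after Grimme, 1 atm) above the separated molecules at ωB97M-V/def2-TZVP//B3LYP-D3(BJ)/def2-SVP in the gas phase. The standard state is the last variable of this kind. The harmonic treatment then has a barrier of 14.9 kcal/mol in free energy (harmonic, 1 M) above the separated molecules at ωB97M-V/def2-TZVP//B3LYP-D3(BJ)/def2-SVP in the gas phase. Its low-mode counterpart is a barrier of 16.2 kcal/mol in free energy (low modes after Grimme, 1 M) above the separated molecules at ωB97M-V/def2-TZVP//B3LYP-D3(BJ)/def2-SVP in the gas phase.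

From where is the barrier counted? The two partners also form a complex, and that minimum is a starting point of its own. The calculation places the saddle point at a barrier of 16.3 kcal/mol in electronic energy above the complex of the two partners at ωB97M-V/def2-TZVP//B3LYP-D3(BJ)/def2-SVP in the gas phase. The same saddle point also stands at a barrier of 15.4 kcal/mol in free energy (harmonic, 1 M) above the complex of the two partners at ωB97M-V/def2-TZVP//B3LYP-D3(BJ)/def2-SVP in the gas phase. How far apart do the two zeros lie? Counted from the complex of the two partners the barrier in electronic energy at B3LYP-D3(BJ)/def2-SVP in the gas phase is 13.6 kcal/mol higher than counted from the separated molecules. Keep basis-set superposition in mind: with a double-zeta basis, partners that sit close use each other's basis functions, so the complex and the saddle point both come out a few kcal/mol too low relative to the separated molecules.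

The path has a -8.4 kcal/mol reaction energy in electronic energy between the minima at the two ends of the path at B3LYP-D3(BJ)/def2-SVP in the gas phase. It also has a -9.8 kcal/mol reaction energy in electronic energy between the minima at the two ends of the path at ωB97M-V/def2-TZVP//B3LYP-D3(BJ)/def2-SVP in the gas phase.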